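`COC/[CH:3]=[CH:5]/[CH2:9][SiH3:4]>>COC[C@H:3]([CH:5]=[CH2:9])[SiH3:4]`

`FC(F)(F)c1ccc(/[CH:3]=[CH:5]/[CH2:9][SiH3:4])cc1>>FC(F)(F)c1ccc([C@@H:3]([CH:5]=[CH2:9])[SiH3:4])cc1`

As drawn, from left to right, either reaction is a 1,3-silyl shift of an allylsilane.

One thing differs between the two structures: the group on C3. In the methoxymethyl member, C3 carries a methylene carbon joined to an oxygen that bears a methyl group. In the 4-(trifluoromethyl)phenyl member, C3 carries a benzene ring directly, with a trifluoromethyl group para to the point of attachment.

The rest of each reactant is shared, so I can read both at once. C3 is double-bonded to C5, C5 is bonded to the methylene carbon C9, and C9 carries the silyl group through Si4. Each reactant is a silane with an allyl chain on silicon.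

For both reactions, the Si4-C3 bond forms and the Si4-C9 bond breaks. C5-C3 drops to a single bond, and C9-C5 rises to a double bond. Note for later: the changed group sits right on C3, a reacting atom that takes on the new bond to silicon. In the aryl case, the trifluoromethyl group itself is further off, out on the ring.

Each product has the silyl group on C3. That carbon also bears a hydrogen, the member's own group and a vinyl group made of C5 and C9. It is a stereocentre, and each product is drawn as a single enantiomer.

Two barriers that lie 1.0 kcal/mol or less apart count as too close to call; one set of geometries, from B3LYP-D3(BJ)/def2-SVP, serves both levels; electronic energy and the gas phase hold for every barrier here; a barrier means, for both members, the height above the reactant at its lowest located minimum.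

The methoxymethyl member comes to a barrier of 50.3 kcal/mol at B3LYP/def2-SVP, the 4-(trifluoromethyl)phenyl member to one of 49.7 kcal/mol: the two lie 0.6 kcal/mol apart, too close to call.

At B3LYP-D3(BJ)/def2-SVP the barrier is 49.2 kcal/mol for the methoxymethyl member and 47.5 kcal/mol for the 4-(trifluoromethyl)phenyl member; between the two lies a gap of 1.7 kcal/mol, the 4-(trifluoromethyl)phenyl member being the lower.

From B3LYP/def2-SVP to B3LYP-D3(BJ)/def2-SVP the methoxymethyl member's barrier moves by -1.1 kcal/mol and the 4-(trifluoromethyl)phenyl member's by -2.2 kcal/mol: the gap (the 4-(trifluoromethyl)phenyl member's barrier less the methoxymethyl member's) goes from -0.6 kcal/mol to -1.7 kcal/mol and so moves by 1.1 kcal/mol.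

With 245 pairs of 186 reactions of this class counted, the sizes of the moves have these medians: 2.0 kcal/mol for a barrier, 0.4 kcal/mol for a gap; for eight of ten gaps the move is 0.8 kcal/mol or less; where the gap is called at B3LYP/def2-SVP, in 158 pairs, the order holds at B3LYP-D3(BJ)/def2-SVP in 145, turns in none and is too close to call in 13; the count holds this pair too.

Turning to a further pair of the class, the estimate of the gap at B3LYP-D3(BJ)/def2-SVP is the gap at B3LYP/def2-SVP, to within 0.8 kcal/mol in eight cases of ten; a barrier by itself moves by 2.0 kcal/mol in the median, at least twice as far as a gap (0.4 kcal/mol); how true either level is lies outside these numbers.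

Here the gap moves by 1.1 kcal/mol and so lies beyond the 0.8 kcal/mol that eight of ten keep; at B3LYP/def2-SVP the two are too close to call; at B3LYP-D3(BJ)/def2-SVP the 4-(trifluoromethyl)phenyl member has the lower barrier.

How often such an estimate holds was counted on some computed cases of the class; for further cases it may hold less often.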